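`CNC(=O)[C@@H:2]([CH:6]=[CH2:1])[O:7][C:9](N(C)C)=[CH2:4]`

Read the drawing, and trust nothing else yet. C2 carries the methylamide group, the oxygen O7, and a vinyl group made of C6 and C1. O7 is joined to C9, and C9 bears the dimethylamino group and a methylene end, C4.

As drawn, the reaction is `CNC(=O)[C@@H:2]([CH:6]=[CH2:1])[O:7][C:9](N(C)C)=[CH2:4]>>CNC(=O)/[CH:2]=[CH:6]\[CH2:1][CH2:4][C:9](N(C)C)=[O:7]`. As drawn, from left to right, this step is a Claisen-type [3,3]-sigmatropic rearrangement of an allyl vinyl or allyl aryl ether, sulfide or amine.

The drawing fixes what must change. C4-C1 forms and O7-C2 breaks. C9-O7 rises to a double bond, and so does C2-C6. C4-C9 drops to a single bond, and so does C6-C1. At the transition state the reacting atoms form a ring of six atoms, in a boat shape.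

The forecaster reasoned that the dimethylamino group on C9 would push electron density toward C4 and favour the carbonyl growing at O7. It reasoned that the methylamide group on C2 would help O7-C2 loosen, in the mistaken belief that C2 could spread its partial positive character over that group as well as the allylic system; that group, joined through its carbonyl carbon, is in fact an electron acceptor. The forecaster concluded that O7-C2 would change before C4-C1. The forecaster assumed a single transition state with no intermediate, and it concluded that the path would run in one stage. The forecaster expected bond breaking to lead with the new bond only partly formed, and it judged that the transition state would be central. The forecaster thought the boat shape would raise the barrier, while it thought the dimethylamino group would lower it.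

Now the path, from the reactant end. Unless something else is named, barriers are counted from the minimum at the reactant end of the path and given in electronic energy, in the gas phase, at B3LYP-D3(BJ)/def2-SVP. By bond order is meant the Wiberg bond order in the IAO basis.

Where do C4 and C1 stand, and O7 and C2, near the reactant end? In the calculation, once 1% of the stretch of the path in which the bonds change lies behind, the electronic energy at B3LYP-D3(BJ)/def2-SVP in the gas phase has come to 9.2 kcal/mol above the minimum at the reactant end of the path; C4-C1 measures 2.90 Å (bond order 0.03), O7-C2 measures 1.49 Å (0.86).

Where does the transition state lie on that stretch? The transition state comes at 40% of the stretch of the path in which the bonds change. The blind forecast that the transition state would be central does not hold: judged by how far the bond changes have come, the transition state is early.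

How high is the climb? The calculation gives a 27.7 kcal/mol barrier in electronic energy above the minimum at the reactant end of the path at ωB97M-V/def2-TZVP//B3LYP-D3(BJ)/def2-SVP in the gas phase. Beside it stands a 20.8 kcal/mol barrier in electronic energy above the minimum at the reactant end of the path at B3LYP-D3(BJ)/def2-SVP in the gas phase. The blind forecast of 27.0 kcal/mol for the barrier in electronic energy above the minimum at the reactant end of the path at B3LYP-D3(BJ)/def2-SVP in the gas phase lies 6.2 kcal/mol over the calculated value.

Do C4-C1 and O7-C2 change together, or one after the other? The blind forecast that O7-C2 would change before C4-C1 along the path holds: along the path C4-C1 lags behind O7-C2. Can that be pinned down for each bond? O7-C2 has made half of its change by 37% of the stretch of the path in which the bonds change, and C4-C1 has made half of its change by 58% of that stretch.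

Do the bond changes come in one stage or in more? The blind forecast that the path would run in one stage holds: along the path the bonds change in one stage.

What of C4 and C1, and O7 and C2, at the far side of the stretch? Once 99% of the stretch of the path in which the bonds change lies behind, the electronic energy at B3LYP-D3(BJ)/def2-SVP in the gas phase has come to 14.4 kcal/mol below the minimum at the reactant end of the path; C4-C1 measures 1.71 Å (bond order 0.91), O7-C2 measures 2.45 Å (0.03). At 99% of that stretch the path is not yet at its end: the energy there lies 19.5 kcal/mol above the minimum at the product end of the path. The step carries a reaction energy of -33.9 kcal/mol in electronic energy between the minima at the two ends of the path at B3LYP-D3(BJ)/def2-SVP in the gas phase.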